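`[OH+]=C([CH:6]=[CH2:3])/[C:2](Cl)=[CH:7]/C(F)(F)F`

Chlorine sits on C2, a trifluoromethyl group and one hydrogen sit on C7, and C3 is a terminal methylene carbon with two hydrogens, in the reaction `[OH+]=C([CH:6]=[CH2:3])/[C:2](Cl)=[CH:7]/C(F)(F)F>>OC1=[C:2](Cl)[C@H:7](C(F)(F)F)[CH2:3][CH+:6]1`. The step drawn here, read from left to right, is a Nazarov cyclisation.

What is the reactant? It is a cation, built around one unlabelled carbon in the middle of the chain. That carbon carries a protonated carbonyl oxygen, and the oxygen bears the formal positive charge as drawn. Two arms leave the same carbon. One arm is a vinyl group, the double bond C3-C6, with C6 attached to the central carbon and bearing one hydrogen. The other arm is the double bond C2-C7, with C2 attached to the central carbon and C7 at its outer end.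

Which atoms meet? The outer ends of the two arms do, C3 and C7. The new bond C3-C7 forms between them, and nothing in the chain breaks.

What becomes of the two double bonds? C3-C6 drops to a single bond. C2-C7 drops to a single bond as well.

What is new in the product? The product `OC1=[C:2](Cl)[C@H:7](C(F)(F)F)[CH2:3][CH+:6]1` is a five-membered carbon ring. A new double bond joins C2, still bearing its chlorine, to the carbon that now bears a hydroxyl group. C7 is a stereocentre in the ring, with its hydrogen and its trifluoromethyl group, C3 is a ring methylene, and C6 now bears the formal positive charge.

Barriers from the reactant at its lowest located minimum, in electronic energy, in the gas phase, on geometries optimised at B3LYP-D3(BJ)/def2-SVP. 16.6 kcal/mol at B3LYP/def2-SVP, 15.6 kcal/mol at B3LYP-D3(BJ)/def2-SVP: this step's barrier moves by -1.0 kcal/mol between the two. Of its class 138 steps are computed alike: for them that move has a median of -1.5 kcal/mol, and eight of ten lie between -2.3 kcal/mol and -0.6 kcal/mol: this step lies inside that span. In eight of ten or more of these steps the class's median, added to the barrier at B3LYP/def2-SVP, gave the barrier at B3LYP-D3(BJ)/def2-SVP to within 0.9 kcal/mol: on a next step of the class computed alike allow for that much. This step's own sum, 15.1 kcal/mol, misses its barrier at B3LYP-D3(BJ)/def2-SVP by 0.5 kcal/mol: within the allowance; taken as it is, the barrier at B3LYP/def2-SVP misses that at B3LYP-D3(BJ)/def2-SVP by 1.0 kcal/mol; this step is one of the 138 steps counted.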